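`Fc1c(F)c(F)c(/[CH:6]=[S+:9]/[O-:1])c(F)c1F.C[C:3]#[C:2]Br>>C[C:3]1=[C:2](Br)[O:1][S:9][C@H:6]1c1c(F)c(F)c(F)c(F)c1F`

`CC(C)/[CH:6]=[S+:9]/[O-:1].C[C:3]#[C:2]Br>>CC(C)[C@@H:6]1[S:9][O:1][C:2](Br)=[C:3]1C`

Each of the two reactions drawn here, read from left to right, is a 1,3-dipolar cycloaddition of a sulfine (a thiocarbonyl oxide) to an alkyne.

The single change between the two structures is the group on C6: the pentafluorophenyl member carries a pentafluorophenyl group there, and the isopropyl member carries an isopropyl group. Nothing else differs in the starting materials. Each sulfine is a three-atom unit: C6 is double-bonded to S9, and S9 is singly bonded to O1, with a formal positive charge on S9 and a formal negative charge on O1. Besides the changed group, C6 carries one hydrogen. The alkyne partner is the same in both reactions: C2 and C3 share a triple bond, C2 carries bromine and C3 carries a methyl group.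

In both reactions two bonds form, C6-C3 and O1-C2, and no bond breaks as drawn. C6-S9 drops to a single bond, and C3-C2 drops to a double bond. C6 is one of the atoms that gains a new bond, so the changed group sits directly on a reacting atom.

Each product is a neutral five-membered ring running C6, C3, C2, O1, S9 and back to C6, with oxygen and sulfur as neighbours. Bromine stays on C2 and the methyl group on C3, at the two ends of the ring's double bond. C6 is now a stereocentre that holds the hydrogen and the changed group.

At 1.0 kcal/mol or less a gap counts as too close to call; the level and the medium stay the same throughout: B3LYP-D3(BJ)/def2-SVP, in the gas phase; both kinds of energy are computed on one set of geometries, optimised at B3LYP-D3(BJ)/def2-SVP, with the harmonic frequencies from there; the zero of both barriers is the separated molecules; 298.15 K and 1 atm, ideal gas, are the conditions of the free energies; two freely moving molecules have become one body at the saddle point, which trades translation and rotation for vibration, and the free energy counts this trade where the electronic energy does not.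

In electronic energy, the pentafluorophenyl member has a barrier of 12.6 kcal/mol and the isopropyl member one of 14.0 kcal/mol: the pentafluorophenyl member has the lower barrier, by 1.4 kcal/mol.

The pentafluorophenyl member's barrier stands at 25.7 kcal/mol and the isopropyl member's at 27.1 kcal/mol in free energy, a gap of 1.4 kcal/mol with the pentafluorophenyl member as the lower.

From electronic energy to free energy the pentafluorophenyl member's barrier moves by +13.1 kcal/mol and the isopropyl member's by +13.1 kcal/mol; the gap, the isopropyl member's barrier less the pentafluorophenyl member's, stays at +1.4 kcal/mol: unchanged to the tenth.

Among 562 counted pairs that 457 reactions of the class form, 13.5 kcal/mol is the median size of a barrier's move and 0.4 kcal/mol that of a gap's; eight of ten gaps move by 0.7 kcal/mol or less; the order that is called in electronic energy, in 276 pairs, stands in free energy in 221, is turned round in none and is too close to call in 55; the count takes in this pair too.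

For a further pair of this class, the gap in free energy is usually found within 0.7 kcal/mol of the gap in electronic energy; the barriers themselves move at least twice as far: 13.5 kcal/mol in the median against 0.4 kcal/mol; what is counted is what the change of the kind of energy does to a pair's gap, not the error of the harmonic treatment.

This pair's own move of the gap, 0.0 kcal/mol, lies within the 0.7 kcal/mol that covers eight cases of ten; the pair's order holds: the pentafluorophenyl member has the lower barrier in electronic energy and in free energy.

How often such an estimate holds was counted on some computed cases of the class; for further cases it may hold less often.

The def2-SVP basis is too small for the bonds of oxidised sulfur. Outside that comparison, on the same geometries, the more reliable ωB97M-V/def2-TZVP gives electronic barriers of 22.7 kcal/mol for the pentafluorophenyl member and 24.1 kcal/mol for the isopropyl member.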